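The bonds to be made in `[N-:3]=[N+:5]=[O:4].COCC[C:2]#[CH:8]>>COCC[c:2]1[o:4][n:5][n:3][cH:8]1` are O4-C2 and N3-C8. As drawn, from left to right, this step is a 1,3-dipolar cycloaddition of nitrous oxide to an alkyne. Nitrous oxide, `[N-:3]=[N+:5]=[O:4]`, is an open chain of three atoms: N5 in the middle with the formal plus charge, N3 at one end with the formal minus charge, O4 at the other end. The alkyne, `[CH:8]#[C:2]CCOC`, has its triple bond between C2 and C8. C8 is the terminal carbon and bears a hydrogen; C2 bears a two-carbon chain ending in a methoxy group. No bond has to be broken outright: O4-N5, N5-N3 and C2-C8 end up inside the ring of the product. That product, `COCC[c:2]1[cH:8][n:3][n:5][o:4]1`, has a new five-membered ring and carries no formal charges. C2 now bears the chain and O4; C8 bears its hydrogen and N3. Gas phase, electronic energies, barriers from the separated molecules; the geometries come from B3LYP-D3(BJ)/def2-SVP. This step's barrier reads 31.3 kcal/mol at M06-2X/def2-TZVP and 28.3 kcal/mol at ωB97M-V/def2-TZVP, a move by -3.0 kcal/mol. The median move among 119 steps of its class computed alike is -3.2 kcal/mol; eight of ten are found in the span from -3.5 kcal/mol to -3.0 kcal/mol: this step lies at the upper edge of that span. The barrier at ωB97M-V/def2-TZVP of a next step computed alike is estimated by its barrier at M06-2X/def2-TZVP with the class's median added, give or take 0.3 kcal/mol: no fewer than eight of ten counted steps lay within the allowance. Taken as it is, this step's barrier at M06-2X/def2-TZVP misses the one at ωB97M-V/def2-TZVP by 3.0 kcal/mol; the median puts the sum at 28.1 kcal/mol, a distance of 0.2 kcal/mol: within the allowance. This step is one of the 119 steps counted.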